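`CC(=O)/[CH:6]=[N+:9](/C)[O-:8].C1[CH:5]=[CH:2]1>>CC(=O)[C@@H:6]1[N:9](C)[O:8][C@@H:2]2C[C@H:5]12`

`C/[N+:9]([O-:8])=[CH:6]/C1CC1.C1[CH:5]=[CH:2]1>>C[N:9]1[O:8][C@H:2]2C[C@H:5]2[C@H:6]1C1CC1`

The two reactions shown share their class: either one, taken from left to right as drawn, is a 1,3-dipolar cycloaddition of a nitrone to an alkene.

One thing changes from one structure to the other: the group on C6, an acetyl group in the acetyl member and a cyclopropyl group in the cyclopropyl member. Look at the scheme the way you would look at any planned coupling. Each left-hand side holds two separate molecules. One is the nitrone, with C6 double-bonded to N9, a positive charge on N9, a negative charge on O8 and a methyl group on N9. The other is cyclopropene, whose C5 and C2 share the double bond of a three-membered ring. Each right-hand side holds one neutral molecule. Two bonds are new there, C6-C5 and O8-C2, and they close a five-membered ring running C6, N9, O8, C2, C5. That ring shares the C5-C2 edge with the three-membered ring. C6-N9 drops to a single bond, and C5-C2 drops to a single bond. No pair of bonded atoms comes apart. The changed group sits directly on C6, an atom whose bonds change. On the left, C6 is a carbon of the C6-N9 double bond; on the right, it is the ring carbon carrying the new C6-C5 bond.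

The four numbers rest on the structures optimised at B3LYP-D3(BJ)/def2-SVP, on which the harmonic frequencies are computed at the same level; what is compared throughout is the reaction energy at B3LYP-D3(BJ)/def2-SVP in the gas phase; both reaction energies are defined alike: the difference between the separate, relaxed molecules of the two sides, with the left-hand side subtracted; two reaction energies within 1.0 kcal/mol of each other are too close to call; otherwise the more negative one is named as the lower; the conditions behind a free energy are an ideal gas at 1 atm for each molecule, and 298.15 K; both reactions join two molecules into one; the entropy lost with the free motion of two molecules enters only the free energy, with a plus sign.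

Taken in electronic energy, the reaction energy is -51.3 kcal/mol in the acetyl member's case and -54.1 kcal/mol in the cyclopropyl member's; the two differ by 2.8 kcal/mol, with the cyclopropyl member the lower.

The acetyl member has a reaction energy of -34.4 kcal/mol in free energy, the cyclopropyl member one of -35.7 kcal/mol: the cyclopropyl member is lower in reaction energy by 1.3 kcal/mol.

The cyclopropyl member's reaction energy less the acetyl member's equals the energy of an exchange on paper, in which the cyclopropyl member's reaction runs forwards and the acetyl member's backwards.

The shifts from electronic energy to free energy are +16.9 kcal/mol (the acetyl member) and +18.4 kcal/mol (the cyclopropyl member); that takes the difference from -2.8 kcal/mol to -1.3 kcal/mol: a change of 1.5 kcal/mol.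

For this class the count runs over 542 pairs, which draw on 654 reactions: a pair's difference changes by a median of 0.5 kcal/mol, against 17.4 kcal/mol for a reaction energy alone, both as sizes; in eight pairs out of ten the change is 1.0 kcal/mol or less; 389 pairs can be ranked in electronic energy, and in free energy the ranking is unchanged in 361, reversed in none and lost, as too close, in 28; this pair was itself counted for the class.

Given a further pair from this class, take the difference in free energy to be its value in electronic energy: within 1.0 kcal/mol of that value eight times out of ten; the lower member stays the lower in 361 of 389 pairs that can be ranked; one reaction energy alone shifts by 17.4 kcal/mol in the median, at least double the 0.5 kcal/mol of a difference; the accuracy of the harmonic treatment is not what these counts test.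

This pair's own difference changes by 1.5 kcal/mol between the two settings, outside the rule's 1.0 kcal/mol; the cyclopropyl member stays the lower member, in electronic energy and in free energy.

How often such an estimate holds was counted on some computed cases of the class; for further cases it may hold less often.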